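I start with the drawing: `[CH:7]#[N+:8][NH-:6].c1cncc(C[C:2]#[CH:1])c1>>c1cncc(C[c:2]2[cH:7][n:8][nH:6][cH:1]2)c1`. C7 carries one hydrogen and is joined to N8, which has the formal plus charge. N6 carries one hydrogen and the formal minus charge. On the other partner, C1 is the terminal alkyne carbon with its hydrogen. C2 bears a methylene group that leads to a pyridine ring. Two bonds must form, C7-C2 and N6-C1, and a five-membered ring closes.

The step drawn here, read from left to right, is a 1,3-dipolar cycloaddition of a nitrile imine to an alkyne.

The forecaster reasoned that a dipole with only hydrogens on it should be small and very reactive. It expected such a dipole to add readily to a simple alkyne. It also expected bonding at C2 to carry a small cost from the group there. The forecaster reasoned that turning a triple bond and a charge-separated dipole into a ring with two new sigma bonds should run downhill.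

Now I fix my terms: unless something else is named, barriers are counted from the separated molecules and given in electronic energy, in the gas phase, at ωB97M-V/def2-TZVP//B3LYP-D3(BJ)/def2-SVP. The calculation places the saddle point at a barrier of 8.6 kcal/mol at ωB97M-V/def2-TZVP//B3LYP-D3(BJ)/def2-SVP in the gas phase, in electronic energy, above the separated molecules. The blind forecast of 10.0 kcal/mol for the barrier in electronic energy above the separated molecules at ωB97M-V/def2-TZVP//B3LYP-D3(BJ)/def2-SVP in the gas phase turned out 1.4 kcal/mol too high, which counts as a hit.

I move through the kinds of energy one at a time. With zero-point energy I have a barrier of 9.6 kcal/mol at ωB97M-V/def2-TZVP//B3LYP-D3(BJ)/def2-SVP in the gas phase, in electronic energy with zero-point energy, above the separated molecules. Going from electronic energy to electronic energy with zero-point energy at B3LYP-D3(BJ)/def2-SVP in the gas phase moves the barrier, counted from the separated molecules, by 1.0 kcal/mol: the two values count as about the same.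

The next term is the heat taken up in climbing to the saddle point at constant pressure. For enthalpy I write down a barrier of 9.1 kcal/mol at ωB97M-V/def2-TZVP//B3LYP-D3(BJ)/def2-SVP in the gas phase, in enthalpy, above the separated molecules.

Free energy is the next kind, and I note a barrier of 21.4 kcal/mol at ωB97M-V/def2-TZVP//B3LYP-D3(BJ)/def2-SVP in the gas phase, in free energy (harmonic, 1 atm), above the separated molecules. Going from electronic energy to free energy (harmonic, 1 atm) at B3LYP-D3(BJ)/def2-SVP in the gas phase raises the barrier, counted from the separated molecules, by 12.8 kcal/mol. The treatment of the low modes comes next, and it gives a barrier of 21.8 kcal/mol at ωB97M-V/def2-TZVP//B3LYP-D3(BJ)/def2-SVP in the gas phase, in free energy (low modes after Grimme, 1 atm), above the separated molecules. The standard state is my last switch. There I note a barrier of 19.5 kcal/mol at ωB97M-V/def2-TZVP//B3LYP-D3(BJ)/def2-SVP in the gas phase, in free energy (harmonic, 1 M), above the separated molecules, and with the low modes treated as before, a barrier of 19.9 kcal/mol at ωB97M-V/def2-TZVP//B3LYP-D3(BJ)/def2-SVP in the gas phase, in free energy (low modes after Grimme, 1 M), above the separated molecules.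

Now the zero. The two partners can sit together as a complex at the start of the path, and I count from there. The calculation has a barrier of 14.9 kcal/mol at ωB97M-V/def2-TZVP//B3LYP-D3(BJ)/def2-SVP in the gas phase, in electronic energy, above the complex of the two partners. The free energy from that zero comes to a barrier of 17.4 kcal/mol at ωB97M-V/def2-TZVP//B3LYP-D3(BJ)/def2-SVP in the gas phase, in free energy (harmonic, 1 atm), above the complex of the two partners. Counted from the complex of the two partners the barrier in electronic energy at B3LYP-D3(BJ)/def2-SVP in the gas phase is 8.6 kcal/mol higher than counted from the separated molecules. Keep basis-set superposition in mind: with a double-zeta basis, partners that sit close use each other's basis functions, so the complex and the saddle point both come out a few kcal/mol too low relative to the separated molecules.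

Where does the step lead? The path has a reaction energy of -104.6 kcal/mol at ωB97M-V/def2-TZVP//B3LYP-D3(BJ)/def2-SVP in the gas phase, in electronic energy, between the minima at the two ends of the path. The two sides have a reaction energy of -110.9 kcal/mol at ωB97M-V/def2-TZVP//B3LYP-D3(BJ)/def2-SVP in the gas phase, in electronic energy, between the separate, relaxed molecules of the two sides. The blind forecast of -77.0 kcal/mol for the reaction energy in electronic energy between the separate, relaxed molecules of the two sides at ωB97M-V/def2-TZVP//B3LYP-D3(BJ)/def2-SVP in the gas phase turned out 33.9 kcal/mol too high.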